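The reactant is a bridged cyclic ketone, and substituents stand directly beside the atoms that react: `FC(F)(F)[C:3]1=[C:4](c2ccoc2)[C@@H:8]2CC[C@H:5]1[C:1]2=[O:7]>>[O+:7]#[C-:1].FC(F)(F)[C:3]1=[CH:5]CC[CH:8]=[C:4]1c1ccoc1`. The carbonyl carbon C1 carries O7 and is bonded to the two bridgehead carbons, C5 and C8. Each bridgehead bears one hydrogen, and two methylene groups link the pair on the far side of the six-membered ring. C5 is bonded to C3, which carries the trifluoromethyl group. C8 is bonded to C4, which carries a furan ring through one of the ring carbons. C3 and C4 share the drawn double bond, which places both substituents one atom away from the bonds under attack.

Reading from left to right, two bonds must break, C8-C1 and C5-C1. C3-C5 and C8-C4 each rise to a double bond, C1-O7 rises to a triple bond, and C4-C3 drops to a single bond. The six-membered ring of C3, C4, C8, C5 and the two methylene carbons remains in the product, now with two double bonds, and the trifluoromethyl group and the furan ring stay on their carbons. C1 departs with O7 as carbon monoxide. As drawn, from left to right, this step is a cheletropic loss of carbon monoxide from a cyclic ketone to a diene.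

The saddle point and the minima on both sides of this step were optimised at B3LYP-D3(BJ)/def2-SVP, and each other level here is a single point on those structures. How high is the barrier at the level of the geometry, and how high at each of the others? What energy separates the two sides of the step? How large is each shift from the geometry's own level?

The level is B3LYP-D3(BJ)/def2-SVP in the gas phase, the energies are given in electronic energy and a barrier is counted from the reactant at its lowest located minimum, unless something else is named. The optimised structures themselves have a barrier that comes to 36.6 kcal/mol in electronic energy above the reactant at its lowest located minimum at B3LYP-D3(BJ)/def2-SVP in the gas phase. One single point gives a barrier that comes to 36.7 kcal/mol in electronic energy above the reactant at its lowest located minimum at M06-2X/def2-TZVP//B3LYP-D3(BJ)/def2-SVP in the gas phase. A further single point yields a barrier that comes to 39.4 kcal/mol in electronic energy above the reactant at its lowest located minimum at ωB97M-V/def2-TZVP//B3LYP-D3(BJ)/def2-SVP in the gas phase. The remaining single point returns a barrier that comes to 42.0 kcal/mol in electronic energy above the reactant at its lowest located minimum at ωB97X-D/def2-TZVP//B3LYP-D3(BJ)/def2-SVP in the gas phase.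

Now the energy between the two sides of the step. The geometry's own level assigns a 13.9 kcal/mol reaction energy in electronic energy between the separate, relaxed molecules of the two sides at B3LYP-D3(BJ)/def2-SVP in the gas phase. One single point gives a 7.3 kcal/mol reaction energy in electronic energy between the separate, relaxed molecules of the two sides at M06-2X/def2-TZVP//B3LYP-D3(BJ)/def2-SVP in the gas phase. A further single point yields a 9.8 kcal/mol reaction energy in electronic energy between the separate, relaxed molecules of the two sides at ωB97M-V/def2-TZVP//B3LYP-D3(BJ)/def2-SVP in the gas phase. The remaining single point returns a 12.6 kcal/mol reaction energy in electronic energy between the separate, relaxed molecules of the two sides at ωB97X-D/def2-TZVP//B3LYP-D3(BJ)/def2-SVP in the gas phase.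

What do the shifts in the barrier come to, level by level? From B3LYP-D3(BJ)/def2-SVP to M06-2X/def2-TZVP//B3LYP-D3(BJ)/def2-SVP the barrier, counted from the reactant at its lowest located minimum, moves by 0.1 kcal/mol: the two values count as about the same; both barriers are in electronic energy in the gas phase. Next, from B3LYP-D3(BJ)/def2-SVP to ωB97M-V/def2-TZVP//B3LYP-D3(BJ)/def2-SVP the barrier, counted from the reactant at its lowest located minimum, rises by 2.8 kcal/mol; both barriers are in electronic energy in the gas phase. For the remaining level, from B3LYP-D3(BJ)/def2-SVP to ωB97X-D/def2-TZVP//B3LYP-D3(BJ)/def2-SVP the barrier, counted from the reactant at its lowest located minimum, rises by 5.4 kcal/mol; both barriers are in electronic energy in the gas phase.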